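Two bonds have to be made in `N#CC[N:1]=[N+:5]=[N-:6].Clc1cccc(C[C:2]#[CH:3])c1>>N#CC[n:1]1[n:5][n:6][c:2](Cc2cccc(Cl)c2)[cH:3]1`: N1-C3 and N6-C2. No bond is drawn as broken outright: N5 stays bonded to N6, C3 stays bonded to C2, and both pairs end up inside the new ring. The azide `N#CC[N:1]=[N+:5]=[N-:6]` offers its two end nitrogens: N1, which carries a methylene group bearing the cyano group, and N6, which carries no substituent. The alkyne `[CH:3]#[C:2]Cc1cccc(Cl)c1` offers its two triple-bonded carbons: C3, the terminal carbon with its hydrogen, and C2, which bears a methylene group joined to a chlorophenyl ring. The product `N#CC[n:1]1[cH:3][c:2](Cc2cccc(Cl)c2)[n:6][n:5]1` holds a five-membered ring of three nitrogens and two carbons, and both side chains are carried over unchanged. The ring atoms run N1, N5, N6, C2, C3 and back to N1. The step drawn here, read from left to right, is a 1,3-dipolar cycloaddition of an azide to an alkyne.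

The saddle point between these structures and the minima on both sides were optimised at B3LYP-D3(BJ)/def2-SVP. Every other level enters as a single point on those geometries: M06-2X/6-31G(d), ωB97M-V/def2-TZVP and ωB97X-D/def2-TZVP. How high does the saddle point stand above the separated azide and alkyne? How much does that height change from one level to the next, and in which direction? What is the energy of reaction at each level? Unless something else is named, barriers are counted from the separated molecules and given in electronic energy, in the gas phase, at B3LYP-D3(BJ)/def2-SVP.

The shifts come before the barriers themselves, taken one level at a time. The list of single points begins with the level that stands alone in its basis set. Set against B3LYP-D3(BJ)/def2-SVP, M06-2X/6-31G(d)//B3LYP-D3(BJ)/def2-SVP raises the barrier, counted from the separated molecules, by 4.3 kcal/mol; both barriers are in electronic energy in the gas phase. The remaining two levels share a basis set and carry different functionals, and they are taken in the order of the list. Set against B3LYP-D3(BJ)/def2-SVP, ωB97M-V/def2-TZVP//B3LYP-D3(BJ)/def2-SVP raises the barrier, counted from the separated molecules, by 5.7 kcal/mol; both barriers are in electronic energy in the gas phase. Last in the list comes the second of that pair. Set against B3LYP-D3(BJ)/def2-SVP, ωB97X-D/def2-TZVP//B3LYP-D3(BJ)/def2-SVP raises the barrier, counted from the separated molecules, by 7.8 kcal/mol; both barriers are in electronic energy in the gas phase.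

With the shifts in place, the barriers themselves stand in the same order of levels, beginning from the geometry's own. On the geometries optimised at B3LYP-D3(BJ)/def2-SVP, the saddle point's and those of the minima on both sides, the barrier in electronic energy above the separated molecules in the gas phase comes to 13.5 kcal/mol at B3LYP-D3(BJ)/def2-SVP, 17.8 kcal/mol at M06-2X/6-31G(d), 19.2 kcal/mol at ωB97M-V/def2-TZVP and 21.3 kcal/mol at ωB97X-D/def2-TZVP.

Now the other end of the step: the separated azide and alkyne on one side, the relaxed product on the other. The calculation gives a reaction energy of -75.1 kcal/mol between the separate, relaxed molecules of the two sides, in electronic energy at B3LYP-D3(BJ)/def2-SVP in the gas phase. The list of single points opens with a reaction energy of -79.3 kcal/mol between the separate, relaxed molecules of the two sides, in electronic energy at M06-2X/6-31G(d)//B3LYP-D3(BJ)/def2-SVP in the gas phase. Its next entry is a reaction energy of -74.3 kcal/mol between the separate, relaxed molecules of the two sides, in electronic energy at ωB97M-V/def2-TZVP//B3LYP-D3(BJ)/def2-SVP in the gas phase. The list closes with a reaction energy of -73.5 kcal/mol between the separate, relaxed molecules of the two sides, in electronic energy at ωB97X-D/def2-TZVP//B3LYP-D3(BJ)/def2-SVP in the gas phase.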